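Student: How high is the barrier when an imine hands two hydrogens to an aldehyde, and what does the transition state look like?

The forecaster thought at once of a double hydrogen transfer through a ring of six atoms. Before I retell its reasoning, let us settle the names: partner A is `[H]/N=[CH:4]/[CH3:8]`, which bears H4, C8, C4 and H8, and partner B is `C[CH:5]=[O:6]`, which bears C5 and O6. The whole step, with labels, is `C[CH:5]=[O:6].[H]/N=[CH:4]/[CH3:8]>>C[CH2:5][OH:6].N=[C:4]=[CH2:8]`.

Read the drawn structures. H4 sits on the imine carbon C4, and the H4-C4 bond breaks. The same hydrogen ends on the carbonyl carbon, where C5-H4 forms. H8 sits on the methyl carbon C8, and the C8-H8 bond breaks. It ends on the oxygen, where O6-H8 forms. The products are `C[CH2:5][OH:6]` and `[CH2:8]=[C:4]=N`. The six atoms H4, C4, C8, H8, O6 and C5 make up the ring of the transition state.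

Now the forecast. The forecaster pictured H4 moving like a hydride and H8 moving like a proton. It reasoned that stripping two hydrogens from the imine to leave a cumulated product should cost a great deal. The forecaster judged that saturating the carbonyl group would repay only part of that cost. It thought the methyl carbon-hydrogen bond would be strong and hard to break, and that the carbonyl pi bond would have to be given up in the same act. From all this the forecaster expected a high barrier above the complex. The forecaster argued that an energetically costly step should have a transition state that looks like the products. It expected the bond from C8 to H8 to be stretched beyond its normal length. It expected the new bond from O6 to H8 to be already short, though it should still exceed a normal hydroxyl bond.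

Then the calculation. We begin with geometry. The saddle point shows lengths of 1.24 Å for C5-H4 and 1.27 Å for O6-H8 and 1.53 Å for H4-C4 and 1.31 Å for C8-H8 at the transition state. For reference, the calculation gives H4-C4 at 1.11 Å at the reactant end of the path and C8-H8 at 1.10 Å. On the other side it gives C5-H4 at 1.11 Å at the product end of the path and O6-H8 at 0.97 Å.

How far has each bond changed? A word on the measures: bond orders are Wiberg bond orders in the IAO basis and charges are IAO charges, at B3LYP-D3(BJ)/def2-SVP. For the hydrogen that travels between the two carbons, H4-C4 has covered 68% of the way to its product bond order at the transition state, and C5-H4 has covered 67% of the way to its product bond order. For the hydrogen that travels from carbon to oxygen, C8-H8 has covered 46% of the way to its product bond order, and O6-H8 has covered 46% of the way to its product bond order. Within the imine, H4-C4 is further along than C8-H8 at the transition state. Over the whole ring, the four forming and breaking bonds have made 57% of their change in bond order on average at the transition state. The calculation also finds that the path has a single stage. As for charge, partner A has given up 0.34 e of charge at the transition state.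

Now the energy, with its convention stated once: unless something else is named, an energy here is an electronic energy at ωB97M-V/def2-TZVP on geometries from B3LYP-D3(BJ)/def2-SVP in the gas phase, and a barrier is counted from the complex of the two partners. The calculation gives a barrier of 62.3 kcal/mol in electronic energy above the complex of the two partners at ωB97M-V/def2-TZVP//B3LYP-D3(BJ)/def2-SVP in the gas phase. It also gives a reaction energy of 19.3 kcal/mol in electronic energy between the minima at the two ends of the path at ωB97M-V/def2-TZVP//B3LYP-D3(BJ)/def2-SVP in the gas phase. Where does the cost sit between the two molecules? Here the electronic distortion energy of partner B at B3LYP-D3(BJ)/def2-SVP in the gas phase, 22.2 kcal/mol, is smaller than that of partner A, 65.2 kcal/mol.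

That leaves the verdicts, guess by guess. On the height of the climb: the blind forecast of 58.0 kcal/mol for the barrier in electronic energy above the complex of the two partners at ωB97M-V/def2-TZVP//B3LYP-D3(BJ)/def2-SVP in the gas phase came out 4.3 kcal/mol too low. On the place of the saddle point along the path: the blind forecast that the transition state would be late does not hold: the saddle point is central. On the breaking bond at the methyl carbon: the blind forecast of 1.40 Å for C8-H8 at the transition state came out 0.09 Å too long, which counts as a hit. On the forming bond at oxygen: the forecast of 1.20 Å for O6-H8 came out 0.07 Å too short, which counts as a hit.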